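The forecaster could see the structures, the bonds that change, the level, the medium and the question asked, and it could see no number of the calculation. It could read neither an energy nor a length from them. The reaction in question is `C[C@H]1[C@H](CO)[C@H:1]2[CH:3]=[CH:5][C@@H:4]1[C:7](=O)[O:2]2>>O=[C:7]=[O:2].C[C@H]1[C@H](CO)[CH:1]=[CH:3][CH:5]=[CH:4]1`.

As drawn, from left to right, this step is a retro-Diels-Alder loss of carbon dioxide from the bicyclic adduct of a 2-pyrone and an alkene.

In the reactant, C1 and C4 are bridgeheads. One bridge is the alkene between C3 and C5. A second runs from C1 through O2 to the carbonyl carbon C7 and on to C4. The third consists of two saturated carbons: the one next to C1 carries the hydroxymethyl group, and the one next to C4 carries the methyl group. Neither saturated carbon takes part in a drawn bond change. Read from the drawing, C4-C7 and C1-O2 break in the same step, carbon dioxide leaves with C7 and O2, and a ring with a diene from C1 to C4 stays behind. C5-C3 drops to a single bond, while C4-C5 and C3-C1 rise to double bonds. O2-C7 also rises to a double bond.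

The forecaster judged the driving force to be large. It reasoned that a very stable linear molecule and a conjugated diene should form from the bicyclic reactant. The forecaster concluded that the transition state should lie on the reactant side and be early. It expected a weak carbon-oxygen bond and a stable product to keep the barrier moderate. The forecaster then guessed one value for the barrier. It reasoned that C1-O2 should stretch further because that bond was the weaker and its cleavage would give allylic cation-like stabilization at C1. The forecaster expected C4-C7 to lag with a stretch of its own. Both stretches should remain short of complete separation at an early saddle point.

The account now moves from the drawing to the computed path, and the energies come next. Unless something else is named, barriers are counted from the reactant at its lowest located minimum and given in enthalpy, in the gas phase, at B3LYP-D3(BJ)/def2-TZVP//B3LYP-D3(BJ)/def2-SVP. Between the two sides of the drawn step stands a reaction energy of -10.7 kcal/mol at B3LYP-D3(BJ)/def2-TZVP//B3LYP-D3(BJ)/def2-SVP in the gas phase, in enthalpy, between the separate, relaxed molecules of the two sides.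

One view of the climb concerns the surrounding medium. The barrier, counted from the reactant at its lowest located minimum, falls by 1.2 kcal/mol on the way from the gas phase into the SMD (solvation model based on density) continuum model of toluene, at B3LYP-D3(BJ)/def2-SVP, in electronic energy. For the second medium, the barrier, counted from the reactant at its lowest located minimum, falls by 2.7 kcal/mol on the way from the gas phase into the SMD (solvation model based on density) continuum model of acetonitrile, at B3LYP-D3(BJ)/def2-SVP, in electronic energy.

The other view concerns the choice of method. One set of structures, the saddle point and the minima on both sides as optimised at B3LYP-D3(BJ)/def2-SVP, gives a barrier in enthalpy above the reactant at its lowest located minimum in the gas phase of 28.2 kcal/mol at B3LYP-D3(BJ)/def2-SVP, 28.0 kcal/mol at B3LYP/6-31G(d), 32.8 kcal/mol at ωB97X-D/6-311+G(d,p), 33.5 kcal/mol at ωB97X-D/def2-TZVP and 26.1 kcal/mol at B3LYP-D3(BJ)/def2-TZVP. The blind forecast of 30.0 kcal/mol for the barrier in enthalpy above the reactant at its lowest located minimum at B3LYP-D3(BJ)/def2-TZVP//B3LYP-D3(BJ)/def2-SVP in the gas phase lies 3.9 kcal/mol over the calculated value.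

Geometry is the next question, beginning with the carbon-carbon bond. C4-C7 starts from a C4-C7 distance of 1.52 Å at the reactant end of the path, and the saddle point shows a C4-C7 distance of 1.74 Å at the transition state. The forecast of 1.90 Å for C4-C7 is 0.16 Å longer than the calculated value.

The carbon-oxygen bond is the second of the pair. C1-O2 starts from a C1-O2 distance of 1.46 Å at the reactant end of the path, and the saddle point shows a C1-O2 distance of 2.28 Å at the transition state. The forecast of 2.02 Å for C1-O2 is 0.26 Å shorter than the calculated value.

The motion across the saddle point comes next. The optimised structure carries a single imaginary frequency of 420i cm-1. Of the stretching of the two breaking bonds in the imaginary mode, C4-C7 makes up 54%.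

Bond orders give a further view of the same structure. By bond order is meant the Wiberg bond order in the IAO basis, by charge the IAO charge, at B3LYP-D3(BJ)/def2-SVP. The two breaking bonds stand at a C4-C7 bond order of 0.63 at the transition state and a C1-O2 bond order of 0.22. Within the ring, the saddle point has a C4-C5 bond order of 1.24, a C3-C1 bond order of 1.45 and a C5-C3 bond order of 1.44. The departing unit shows an O2-C7 bond order of 1.45. For the bridging oxygen, the path runs from O2 with a charge of -0.35 e at the reactant end of the path to O2 with a charge of -0.47 e at the transition state.

The remaining question is where the saddle point stands on the path. Along the path the bonds change in one stage. At the transition state, C1-O2 is further along than C4-C7. C4-C7 has made 33% of its change in bond order at the transition state, and C1-O2 has made 75% of its change in bond order. The two breaking bonds have made 54% of their change in bond order on average. The blind forecast that the transition state would be early does not hold: the saddle point is central. B3LYP-D3(BJ)/def2-TZVP puts this step's reaction energy too low: on the same geometries ωB97M-V/def2-TZVP gives -2.9 kcal/mol in enthalpy.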